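`CC(C)[N:2]=[N+:6]=[N-:9].FC(F)(F)C[C:5]#[CH:7]>>CC(C)[n:2]1[n:6][n:9][cH:7][c:5]1CC(F)(F)F`

`C=C[N:2]=[N+:6]=[N-:9].FC(F)(F)C[C:5]#[CH:7]>>C=C[n:2]1[n:6][n:9][cH:7][c:5]1CC(F)(F)F`

Taken from left to right as drawn, the one reaction is a 1,3-dipolar cycloaddition of an azide to an alkyne and so is the other.

In the isopropyl member and the vinyl member alike, the alkyne on the left-hand side is the same: a triple bond between C5 and C7, with a trifluoroethyl group on C5 and a hydrogen atom on C7. Beside it stands an organic azide, a chain of N2, N6 and N9 with a formal positive charge on N6 and a formal negative charge on N9. The right-hand side of each reaction is one molecule, a five-membered triazole ring built from N2, N6, N9, C7 and C5, and it carries no formal charges. Two bonds are new there: N2-C5 forms, and N9-C7 closes the ring. The triple bond between C5 and C7 is gone, and these two atoms are joined by a ring bond. The one group that is changed is the group on N2: an isopropyl group in the isopropyl member, a vinyl group in the vinyl member. On the left-hand side it sits on N2, the end of the azide chain that carries the new bond to C5 on the right-hand side. There it sits on the ring atom N2, an atom whose bonds change, and next to C5.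

Which member has the lower, that is the more negative, reaction energy is said only for differences above 1.0 kcal/mol; one definition serves both members: right-hand side less left-hand side, taken between the separate, relaxed molecules of the two sides; only the kind of energy changes; level and medium stay B3LYP-D3(BJ)/def2-SVP and the gas phase; the four numbers rest on the structures optimised at B3LYP-D3(BJ)/def2-SVP, on which the harmonic frequencies are computed at the same level; the conditions behind a free energy are an ideal gas at 1 atm for each molecule, and 298.15 K; a product that is one molecule has less free motion than the two reactants had, and only the free energy counts that loss of entropy.

The reaction energies in electronic energy are -76.7 kcal/mol (the isopropyl member) and -72.3 kcal/mol (the vinyl member); the isopropyl member's reaction energy is the lower of the two, by 4.4 kcal/mol.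

In free energy, -57.7 kcal/mol is computed as the reaction energy of the isopropyl member, -54.1 kcal/mol as that of the vinyl member: the isopropyl member is lower in reaction energy by 3.6 kcal/mol.

The vinyl member's reaction energy less the isopropyl member's equals the energy of an exchange on paper, in which the vinyl member's reaction runs forwards and the isopropyl member's backwards.

Between electronic energy and free energy the shifts in reaction energy are +19.0 kcal/mol for the isopropyl member, +18.2 kcal/mol for the vinyl member: the difference goes from +4.4 kcal/mol to +3.6 kcal/mol, a change of 0.8 kcal/mol.

From 327 reactions of this class 420 pairs were formed and counted: a reaction energy shifts by 18.2 kcal/mol in the median, a difference by 0.4 kcal/mol (sizes only); eight in ten differences change by 0.8 kcal/mol at most; of 264 pairs with a lower member in electronic energy, that member is still the lower in free energy in 225, the other one in none, and the call is too close in 39; this pair is part of that count.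

If the pair is a new one of this class, take the difference in free energy to be its value in electronic energy: within 0.8 kcal/mol of that value eight times out of ten; in 225 of the 264 ranked pairs the lower member stays the same; for a single reaction energy the median shift is 18.2 kcal/mol, two times the difference's 0.4 kcal/mol or more; whether the harmonic treatment is right in itself, these counts do not say.

The rule, applied to this pair, misses by 0.8 kcal/mol, within the 0.8 kcal/mol allowed; the isopropyl member stays the lower member, in electronic energy and in free energy.

How often such an estimate holds was counted on some computed cases of the class; for further cases it may hold less often.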